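Student: When someone quotes the barrier for this cycloaddition, which number do they mean?

Tutor: Look at the structures before any number. The diene `CO[C:7]1=[CH:1][CH:8]=[CH:3]C1` is a five-membered ring, and its methoxy group sits on C7, one end of the chain C7, C1, C8, C3. The aldehyde `C[CH:2]=[O:9]` carries a methyl group on C2, which is doubly bonded to O9. Two bonds form, C7-C2 and C3-O9, and the product is the bicyclic ether `CO[C@@]12C=C[C@@H](C1)O[C@@H]2C`. At the transition state the reacting atoms make a ring of six atoms, in the endo arrangement.

The forecaster reasoned that the methoxy group pushes electron density toward C3. It reasoned that C3 here meets the oxygen and not the electrophilic carbon C2, so the usual charge flow should help little. The forecaster thought a carbonyl group a reluctant partner, because its pi bond is strong. For the reaction energy it expected that trading two pi bonds for two sigma bonds would release some energy, and that the bicyclic product would give part of it back.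

Now the convention: the level is ωB97M-V/def2-TZVP//B3LYP-D3(BJ)/def2-SVP in the gas phase and the energies are given in electronic energy, unless something else is named; a barrier is counted from the separated molecules. For this saddle point the calculation gives a barrier of 24.4 kcal/mol in electronic energy above the separated molecules at ωB97M-V/def2-TZVP//B3LYP-D3(BJ)/def2-SVP in the gas phase. On the height of the step, the blind forecast of 27.0 kcal/mol for the barrier in electronic energy above the separated molecules at ωB97M-V/def2-TZVP//B3LYP-D3(BJ)/def2-SVP in the gas phase came out 2.6 kcal/mol too high. The blind forecast of -11.0 kcal/mol for the reaction energy in electronic energy between the separate, relaxed molecules of the two sides at ωB97M-V/def2-TZVP//B3LYP-D3(BJ)/def2-SVP in the gas phase came out 3.2 kcal/mol too low.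

Next, walk through the kinds of energy. With vibrations included, going from electronic energy to electronic energy with zero-point energy at B3LYP-D3(BJ)/def2-SVP in the gas phase raises the barrier, counted from the separated molecules, by 2.3 kcal/mol. Going from electronic energy to enthalpy at B3LYP-D3(BJ)/def2-SVP in the gas phase raises the barrier, counted from the separated molecules, by 1.2 kcal/mol. The harmonic free energy comes out as a barrier of 39.9 kcal/mol in free energy (harmonic, 1 atm) above the separated molecules at ωB97M-V/def2-TZVP//B3LYP-D3(BJ)/def2-SVP in the gas phase. The treatment of low modes after Grimme places each vibration's entropy between that of a harmonic oscillator and that of a free rotor, closer to the rotor the softer the vibration, while zero-point energy and enthalpy stay harmonic. With it one finds a barrier of 40.0 kcal/mol in free energy (low modes after Grimme, 1 atm) above the separated molecules at ωB97M-V/def2-TZVP//B3LYP-D3(BJ)/def2-SVP in the gas phase. Changing the standard state leaves a barrier of 38.2 kcal/mol in free energy (low modes after Grimme, 1 M) above the separated molecules at ωB97M-V/def2-TZVP//B3LYP-D3(BJ)/def2-SVP in the gas phase.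

Finally, the level of theory: on the geometries optimised at B3LYP-D3(BJ)/def2-SVP, the saddle point's and those of the minima on both sides, the barrier in electronic energy above the separated molecules in the gas phase comes to 20.9 kcal/mol at B3LYP-D3(BJ)/def2-SVP, 24.8 kcal/mol at B3LYP-D3(BJ)/def2-TZVP, 23.5 kcal/mol at ωB97X-D/def2-SVP and 24.4 kcal/mol at ωB97M-V/def2-TZVP.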